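`C1CC1[N+:9](=[CH2:8])[O-:6].c1cc(C[C:7]#[CH:4])co1`

How does the group on N9 bear on the barrier and on the transition state of this ring closure?

The single change is that group: a cyclopropyl ring on N9 in `C1CC1[N+:9](=[CH2:8])[O-:6]`, a phenyl ring on N9 in `c1ccc([N+:9](=[CH2:8])[O-:6])cc1`. Each group is joined to N9 through one ring carbon; the cyclopropyl ring has three atoms and the phenyl ring six. The partner is the same in both reactions, `c1cc(C[C:7]#[CH:4])co1`, with C4 as the terminal carbon of the triple bond and C7 as the carbon that carries the chain to the oxygen-containing ring.

The cyclopropyl member is drawn as `C1CC1[N+:9](=[CH2:8])[O-:6].c1cc(C[C:7]#[CH:4])co1>>c1cc(C[C:7]2=[CH:4][CH2:8][N:9](C3CC3)[O:6]2)co1`, and the phenyl member as `c1ccc([N+:9](=[CH2:8])[O-:6])cc1.c1cc(C[C:7]#[CH:4])co1>>c1ccc([N:9]2[CH2:8][CH:4]=[C:7](Cc3ccoc3)[O:6]2)cc1`. Two bonds form, C8-C4 and O6-C7, and a ring of five atoms closes: C8, N9, O6, C7 and C4. C8-N9 drops to a single bond, and C4-C7 drops from a triple to a double bond. N9 carries a formal positive charge and O6 a formal negative charge in the reactant; neither carries a formal charge in the product.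

The varied group therefore sits on an atom that forms neither of the new bonds. N9 is, however, joined directly to C8 and to O6, and each of these atoms gains one new bond. The change stands next to both bond-forming sites, one atom away from each.

Three questions are open. How high is the barrier in each member? How far has each new bond come at the transition state, and what charge sits on its atoms? Where does each step end?

The barriers come first. Unless something else is named, barriers are counted from the separated molecules and given in electronic energy, in the gas phase, at ωB97M-V/def2-TZVP//B3LYP-D3(BJ)/def2-SVP. For this pair, going from the phenyl member to the cyclopropyl member raises the barrier in electronic energy above the separated molecules at ωB97M-V/def2-TZVP//B3LYP-D3(BJ)/def2-SVP in the gas phase by 4.1 kcal/mol, from 7.1 kcal/mol to 11.2 kcal/mol.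

Next come the two transition states. By bond order is meant the Wiberg bond order in the IAO basis, by charge the IAO charge, at B3LYP-D3(BJ)/def2-SVP. As to the place of the saddle point on the path, the transition state is early in both members.

The bonds to examine are those at the two neighbours of N9: C8-C4 at the carbon end and O6-C7 at the oxygen end. For these two bonds and the four atoms that make them, the two members are about the same in the share of its change in bond order that C8-C4 has made, the share of its change in bond order that O6-C7 has made, the charge on C8, the charge on O6, the charge on C4 and the charge on C7, all at the transition state.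

The step ends at `C1=C(Cc2ccoc2)ON(C2CC2)C1` for the cyclopropyl member and at `C1=C(Cc2ccoc2)ON(c2ccccc2)C1` for the phenyl member. At this end of the path, the reaction energy in electronic energy between the separate, relaxed molecules of the two sides at ωB97M-V/def2-TZVP//B3LYP-D3(BJ)/def2-SVP in the gas phase for the cyclopropyl member, -54.2 kcal/mol, is higher than that for the phenyl member, -57.6 kcal/mol.

The answer closes with the barriers once more, where the barrier in electronic energy above the separated molecules at B3LYP-D3(BJ)/def2-SVP in the gas phase for the cyclopropyl member, 6.2 kcal/mol, is higher than that for the phenyl member, 1.6 kcal/mol.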